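The reactant `[CH2:1]=[CH:6][C@H:9]([O:3][C:8](=[NH:5])C(Cl)(Cl)Cl)C1OCCO1` carries a trichloromethyl group on C8, the carbon that also holds O3 and, by a double bond, N5, which bears one hydrogen. On the far side of O3 stands C9, which bears one hydrogen, a five-membered ring with two oxygens, and a vinyl unit made up of C6 and its terminal methylene carbon C1.

As drawn, the step reads `ClC(Cl)(Cl)[C:8]([O:3][C@H:9](C1OCCO1)[CH:6]=[CH2:1])=[NH:5]>>ClC(Cl)(Cl)[C:8](=[O:3])[NH:5][CH2:1]/[CH:6]=[CH:9]/C1OCCO1`. As drawn, from left to right, this step is a [3,3]-sigmatropic rearrangement of an allylic imidate to an amide (the Overman type). The new bond N5-C1 forms and O3-C9 breaks. In the drawn product, C8-O3 rises to a double bond, N5-C8 drops to a single bond, C9-C6 rises to a double bond and C6-C1 drops to a single bond. The trichloromethyl group remains on C8, and the five-membered ring remains on C9. At the saddle point the reacting atoms form a ring of six atoms, chair in shape.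

That saddle point and the minima on both sides were optimised at B3LYP-D3(BJ)/def2-SVP; every other level in this discussion is a single point on those geometries. How high is the barrier at each level? How far does the number differ from one level to another? What reaction energy belongs to each?

What follows is electronic energy at B3LYP-D3(BJ)/def2-SVP in the gas phase wherever nothing else is named, with each barrier counted from the reactant at its lowest located minimum. The shifts come before the barriers themselves. To begin with, going from B3LYP-D3(BJ)/def2-SVP to B3LYP/6-31G(d)//B3LYP-D3(BJ)/def2-SVP, in electronic energy in the gas phase, raises the barrier, counted from the reactant at its lowest located minimum, by 1.3 kcal/mol. Next in line, going from B3LYP-D3(BJ)/def2-SVP to B3LYP-D3(BJ)/def2-TZVP//B3LYP-D3(BJ)/def2-SVP, in electronic energy in the gas phase, moves the barrier, counted from the reactant at its lowest located minimum, by 0.9 kcal/mol, which counts as about the same. A different functional enters with the third level: going from B3LYP-D3(BJ)/def2-SVP to M06-2X/def2-TZVP//B3LYP-D3(BJ)/def2-SVP, in electronic energy in the gas phase, raises the barrier, counted from the reactant at its lowest located minimum, by 7.4 kcal/mol. For the fourth level, going from B3LYP-D3(BJ)/def2-SVP to ωB97M-V/def2-TZVP//B3LYP-D3(BJ)/def2-SVP, in electronic energy in the gas phase, raises the barrier, counted from the reactant at its lowest located minimum, by 6.0 kcal/mol. For the fifth, going from B3LYP-D3(BJ)/def2-SVP to ωB97X-D/def2-SVP//B3LYP-D3(BJ)/def2-SVP, in electronic energy in the gas phase, raises the barrier, counted from the reactant at its lowest located minimum, by 7.0 kcal/mol.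

Now the barriers, in that same order of levels. Level by level, the barrier in electronic energy above the reactant at its lowest located minimum in the gas phase, always with the saddle point and the minima on both sides as optimised at B3LYP-D3(BJ)/def2-SVP, comes to 29.8 kcal/mol at B3LYP-D3(BJ)/def2-SVP, 31.1 kcal/mol at B3LYP/6-31G(d), 28.9 kcal/mol at B3LYP-D3(BJ)/def2-TZVP, 37.2 kcal/mol at M06-2X/def2-TZVP, 35.8 kcal/mol at ωB97M-V/def2-TZVP and 36.8 kcal/mol at ωB97X-D/def2-SVP.

The two ends of the step remain to be compared. Across them, the calculation arrives at a reaction energy of -17.9 kcal/mol between the reactant and the product, each at its lowest located minimum, in electronic energy at B3LYP-D3(BJ)/def2-SVP in the gas phase. The first two single-point levels in the same order give a reaction energy of -17.6 kcal/mol between the reactant and the product, each at its lowest located minimum, in electronic energy at B3LYP/6-31G(d)//B3LYP-D3(BJ)/def2-SVP in the gas phase and a reaction energy of -17.3 kcal/mol between the reactant and the product, each at its lowest located minimum, in electronic energy at B3LYP-D3(BJ)/def2-TZVP//B3LYP-D3(BJ)/def2-SVP in the gas phase. The remaining three give a reaction energy of -15.7 kcal/mol between the reactant and the product, each at its lowest located minimum, in electronic energy at M06-2X/def2-TZVP//B3LYP-D3(BJ)/def2-SVP in the gas phase, a reaction energy of -15.8 kcal/mol between the reactant and the product, each at its lowest located minimum, in electronic energy at ωB97M-V/def2-TZVP//B3LYP-D3(BJ)/def2-SVP in the gas phase and a reaction energy of -19.1 kcal/mol between the reactant and the product, each at its lowest located minimum, in electronic energy at ωB97X-D/def2-SVP//B3LYP-D3(BJ)/def2-SVP in the gas phase.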